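Question: for `[H]/[N:7]=[CH:4]\C.C[N:1]([OH:9])[CH3:2]>>C[N:1]=[CH2:2].C[CH:4]([NH2:7])[OH:9]`, which bonds change, what does the transition state look like, and how high is the barrier?

Read the structures as drawn. The reactant `[H]/[N:7]=[CH:4]\C` holds a double bond between N7 and C4; N7 bears one hydrogen, and C4 bears one hydrogen and a methyl group. The reactant `C[N:1]([CH3:2])[OH:9]` has N1 at its centre, bonded to the hydroxyl oxygen O9, to a methyl group, and to C2, a second methyl carbon that carries H2. In the products `[CH2:2]=[N:1]C` and `C[CH:4]([NH2:7])[OH:9]`, the former H2 sits on N7 and O9 sits on C4. Four bonds therefore have to change hands. H2-N7 forms. O9-C4 forms. C2-H2 breaks. N1-O9 breaks. Beside these, C2-N1 rises to a double bond and C4-N7 drops to a single bond. Counting C2, H2, N7, C4, O9 and N1 gives a ring of six reacting atoms at the transition state.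

What would one expect from the structures alone? The forecaster reasoned that the nitrogen-oxygen bond of the hydroxylamine is weak, and that its stretching should be the easiest of the motions required. It reasoned that this stretching would also make the oxygen a better partner for the imine carbon. The forecaster expected the nitrogen-oxygen bond to be stretched clearly beyond its normal length at the transition state, while the carbon-oxygen contact should still be long. It concluded that the breaking bond would have given up a greater share of its bond order than the forming one would have taken up. On the barrier, the forecaster argued that both partners are neutral and unactivated, and that shifting a hydrogen and an oxygen through one ring should demand much reorganisation despite a favourable product side.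

Now the geometry of the saddle point. The calculation gives lengths of 1.29 Å for H2-N7 and 2.36 Å for O9-C4 and 1.38 Å for C2-H2 and 1.99 Å for N1-O9 at the transition state. For the breaking bond to oxygen, the forecast of 1.95 Å for N1-O9 came out 0.04 Å too short, which counts as a hit. For the forming bond to oxygen, the forecast of 2.05 Å for O9-C4 came out 0.31 Å too short.

How far has each bond come? A word on the measure: the bond orders are of Wiberg's kind, in the IAO basis and the charges are IAO charges, at B3LYP-D3(BJ)/def2-SVP on the data set's geometries. For the two bonds to oxygen, N1-O9 has made 48% of its change in bond order at the transition state, and O9-C4 has made 16% of its change in bond order. On which of the two is further along: the blind forecast that N1-O9 would be further along than O9-C4 at the transition state holds: at the transition state, N1-O9 is further along than O9-C4. For the two bonds to hydrogen, C2-H2 has made 56% of its change in bond order at the transition state, and H2-N7 has made 49% of its change in bond order. Set against the carbon-oxygen bond, at the transition state, H2-N7 is further along than O9-C4, and C2-H2 is further along than O9-C4 at the transition state. Where does the oxygen stand in charge while it is held by both neighbours at such distances? The calculation gives O9 with a charge of -0.70 e at the transition state and C4 with a charge of 0.16 e. For the four bonds as a set the calculation gives a synchronicity of 0.80 at the transition state. Over the whole set, on average the four forming and breaking bonds stand at 43% of their change in bond order at the transition state, and this is a central transition state.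

Only now the energies. The convention is this: unless something else is named, an energy here is an electronic energy at B3LYP-D3/TZVP in the gas phase, and a barrier is counted from the separate reactants, each as the data set optimised it on its own. The energies are the RGD1 data set's own, at B3LYP-D3/TZVP; the set assigned the saddle point to this reaction with a trained classifier and reports no path followed from it at a DFT level; bond orders and charges are ours, at B3LYP-D3(BJ)/def2-SVP on the data set's geometries. For the forward direction the calculation gives a 45.4 kcal/mol barrier in electronic energy at B3LYP-D3/TZVP in the gas phase (above the separate reactants, each as the data set optimised it on its own). On that figure, the blind forecast of 35.0 kcal/mol for the barrier in electronic energy at B3LYP-D3/TZVP in the gas phase (above the separate reactants, each as the data set optimised it on its own) came out 10.4 kcal/mol too low. Comparing the two sides, the calculation gives a reaction energy of -32.7 kcal/mol in electronic energy at B3LYP-D3/TZVP in the gas phase (between the molecules of the two sides, each as the data set optimised it on its own). For the way back the calculation gives a reverse barrier of 78.0 kcal/mol in electronic energy at B3LYP-D3/TZVP in the gas phase (above the separate products, each as the data set optimised it on its own). A second calculation, at the more reliable ωB97M-V/def2-TZVP//B3LYP-D3(BJ)/def2-SVP and with each molecule at its lowest located minimum, gives this step a forward barrier of 56.3 kcal/mol.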